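Trust nothing yet; begin at the reactant end of the path and read only what is drawn. The reaction is `COC[C:9]([C-:7](C#N)[N+:5](C)=[CH2:8])=[O:1]>>COC[C:9]1=[C:7](C#N)[N:5](C)[CH2:8][O:1]1`. As drawn, from left to right, this step is a ring closure of an acyl azomethine ylide to a 4-oxazoline.

The starting structure, `COC[C:9]([C-:7](C#N)[N+:5](C)=[CH2:8])=[O:1]`, deserves a slow reading. C7 carries a formal negative charge and N5 a formal positive charge, and these two atoms are bonded to each other. C7 also holds the cyano group and is joined to C9. C9 is the carbonyl carbon: it is double-bonded to O1 and carries the methoxymethyl group. N5 holds a methyl group and is double-bonded to C8, a methylene end.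

Now check the other side, `COC[C:9]1=[C:7](C#N)[N:5](C)[CH2:8][O:1]1`. Its formal charges are gone. C8 and O1, separate atoms in the drawn reactant, are joined here. C8-O1 is the new bond, and the drawing shows no bond that breaks. The drawn product holds a five-membered ring. Walk round it to be sure: O1, C9, C7, N5, C8, and back to O1.

Bond orders are Wiberg bond orders in the IAO basis. As drawn, C7-C9 rises to a double bond. N5-C8 drops to a single bond. C9-O1 drops to a single bond.

Energies come next, and they belong to the calculation. Barriers are counted from the minimum at the reactant end of the path; unless something else is named they are given in electronic energy, in the gas phase, at B3LYP-D3(BJ)/def2-SVP. The path has a single stage.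

Test C8 and O1 directly. How far apart do they stand, and at what energy? At 4% of the stretch of the path in which the bonds change the electronic energy at B3LYP-D3(BJ)/def2-SVP in the gas phase is 6.4 kcal/mol above the minimum at the reactant end of the path, with C8-O1 at 2.41 Å (bond order 0.15).

Where does the transition state lie? The transition state comes at 47% of the stretch of the path in which the bonds change.

How high is that saddle point? The climb comes out as an 8.8 kcal/mol barrier in electronic energy above the minimum at the reactant end of the path at B3LYP-D3(BJ)/def2-SVP in the gas phase, with a 6.8 kcal/mol barrier in electronic energy above the minimum at the reactant end of the path at ωB97M-V/def2-TZVP//B3LYP-D3(BJ)/def2-SVP in the gas phase beside it.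

Is a saddle point at that place early or late? Judged by how far the bond changes have come, the transition state is early.

And C8-O1 itself: at which point is it half changed? C8-O1 is half changed at 62% of the stretch of the path in which the bonds change.

What do C8 and O1 look like further along? At 76% of the stretch of the path in which the bonds change the electronic energy at B3LYP-D3(BJ)/def2-SVP in the gas phase is 5.1 kcal/mol above the minimum at the reactant end of the path, with C8-O1 at 1.74 Å (bond order 0.65). At 76% of that stretch the path is not yet at its end: the energy there lies 8.3 kcal/mol above the minimum at the product end of the path. The step has a -3.2 kcal/mol reaction energy in electronic energy between the minima at the two ends of the path at B3LYP-D3(BJ)/def2-SVP in the gas phase.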